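`COc1ccccc1[N+:8]([BH-:4](C)C)=[CH2:6]`

We begin with what the drawing gives us. B4 carries two methyl groups and H4, and it is bonded to N8, which bears the positive formal charge while B4 bears the negative one. N8 also holds a benzene ring, with a methoxy group on the ring carbon next to the point of attachment. C6, a methylene end, is joined to N8 by a double bond. The whole step, written out, is `COc1ccccc1[N+:8]([BH-:4](C)C)=[CH2:6]>>COc1ccccc1[N:8]([B:4](C)C)[CH3:6]`. As drawn, from left to right, this step is a hydride shift from boron to carbon in the Lewis adduct of a borane and an imine. The step starts from the Lewis adduct of the borane and the imine, and the B-N bond stays; the saddle point and the path are computed here for that adduct alone, in the gas phase.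

Reading across the arrow, H4-C6 forms and B4-H4 breaks. C6-N8 drops to a single bond, C6 ends as a methyl group, and both formal charges are gone. What is open? How long are the two reacting bonds at the saddle point, how far has each come, and what charge does H4 carry on its way across? Then, how high is the climb, and where does the step end?

For the transfer itself, the calculation finds 1.95 Å for H4-C6 and 1.27 Å for B4-H4 at the transition state. Beside these we set B4-H4 measuring 1.23 Å at the reactant end of the path and H4-C6 measuring 1.10 Å at the product end of the path. The bond orders are of Wiberg's kind, in the IAO basis and the charges are IAO charges, at B3LYP-D3(BJ)/def2-SVP. H4-C6 has covered 9% of the way to its product bond order at the transition state, and B4-H4 has covered 17% of the way to its product bond order. The two forming and breaking bonds have made 13% of their change in bond order on average, and we note a synchronicity of 0.70 at the transition state. Around N8 the same structure has a bond order of 1.53 for C6-N8 at the transition state and a bond order of 0.54 for B4-N8.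

Now the migrating atom: H4 has -0.05 e on H4 at the reactant end of the path and -0.01 e on H4 at the transition state. Where does that place the saddle point between the two ends? The saddle point is early, and along the path the bonds change in one stage.

Now we turn to the energies. Energies are given in electronic energy at ωB97M-V/def2-TZVP//B3LYP-D3(BJ)/def2-SVP in the gas phase and a barrier is counted from the reactant at its lowest located minimum, unless something else is named. The calculation gives this step a barrier of 26.7 kcal/mol in electronic energy above the reactant at its lowest located minimum at ωB97M-V/def2-TZVP//B3LYP-D3(BJ)/def2-SVP in the gas phase. At the far end of the path stands a reaction energy that comes to -38.3 kcal/mol in electronic energy between the reactant and the product, each at its lowest located minimum at ωB97M-V/def2-TZVP//B3LYP-D3(BJ)/def2-SVP in the gas phase.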